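Bonds to make and break in `[CH:9]#[N+:8][CH2-:7].CC(=O)N[C:1](C)=[CH2:4]>>CC(=O)N[C@@:1]1(C)[CH2:7][N:8]=[CH:9][CH2:4]1`: two new bonds to make, C9-C4 and C7-C1, and none to break outright. The step drawn here, read from left to right, is a 1,3-dipolar cycloaddition of a nitrile ylide to an alkene.

Start with the nitrile ylide, `[CH:9]#[N+:8][CH2-:7]`, a chain of three heavy atoms: C9, N8, C7. C9 is a terminal carbon carrying one hydrogen, and it is triple-bonded to N8. N8 carries the formal positive charge and has a single bond to C7. C7 is a methylene end with the formal negative charge. Beyond those three hydrogens the chain has no substituents.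

The alkene is `[CH2:4]=[C:1](C)NC(C)=O`, with its double bond between C1 and C4. C4 is a bare methylene end with two hydrogens. C1 has no hydrogen: it bears a methyl group and the nitrogen of an acetamide group. That nitrogen keeps its own hydrogen and its acetyl group, and neither the methyl group nor the acetamide group has a bond that changes as drawn.

Now the pairing of the ends. C9 bonds to the methylene end C4, and the methylene end C7 bonds to the substituted carbon C1. C4-C1 drops to a single bond. No hydrogen changes its atom between the two sides.

The product, `CC(=O)N[C@:1]1(C)[CH2:4][CH:9]=[N:8][CH2:7]1`, has a five-membered ring of C1, C7, N8, C9 and C4, closed by the new bonds C9-C4 and C7-C1. Its ring double bond lies between C9 and N8, and the formal charges are gone. C1 is now a stereocentre bearing the methyl group, the acetamide nitrogen, C7 and C4, drawn as a single configuration.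

The geometries come from B3LYP-D3(BJ)/def2-SVP; the barriers, electronic energies in the gas phase, count from the separated molecules. Between B3LYP/def2-SVP and B3LYP-D3(BJ)/def2-SVP this step's barrier moves by -7.1 kcal/mol: from 14.1 kcal/mol to 7.0 kcal/mol. In its class, 102 steps computed alike, the same change comes to -7.1 kcal/mol in the median and to between -8.1 kcal/mol and -6.3 kcal/mol in eight of ten: this step lies inside that span. Add the class's median to a barrier at B3LYP/def2-SVP: in eight of ten or more of these steps the sum lay within 1.0 kcal/mol of the barrier at B3LYP-D3(BJ)/def2-SVP; on a next step of the class allow for as much. Held against this step: the sum, 7.0 kcal/mol, lies 0.0 kcal/mol from the barrier at B3LYP-D3(BJ)/def2-SVP, 7.0 kcal/mol: inside the allowance.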